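`CO[C:6]1=[CH:7]C[CH:2]=[CH:3]1.N#C/[CH:4]=[CH:9]/C#N`

Six atoms make up the ring in which the bonds change at the transition state: C7, C6, C3, C2, C9 and C4. Four of them come from the five-membered ring of `CO[C:6]1=[CH:7]C[CH:2]=[CH:3]1`, where a double bond joins C6 to C7, a second double bond joins C2 to C3, a single bond joins C6 to C3, and a methylene carbon links C7 to C2. C6 also carries the methoxy group. The remaining two atoms, C4 and C9, are the doubly bonded carbons of `N#C/[CH:4]=[CH:9]/C#N`, each bearing one cyano group, and the two groups are drawn trans across that double bond.

The drawings fix what has to happen. Two bonds form, C7-C4 and C2-C9. C6-C3 rises to a double bond. C7-C6 drops to a single bond, C3-C2 drops to a single bond, and C4-C9 drops to a single bond. The methylene carbon stays outside the ring of six and ends as a one-atom bridge between C2 and C7. The two ends of the diene are unlike each other: C7 has the methoxy-bearing C6 as its neighbour, whereas C2 has C3, which bears hydrogen.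

All of this is common to both paths. The fork lies in the configuration of the product, as C2, C7, C4 and C9 all end as stereocentres. Path 1 leads to `CO[C:6]1=[CH:3][C@@H:2]2C[C@H:7]1[C@H:4](C#N)[C@H:9]2C#N`, and path 2 leads to `CO[C:6]1=[CH:3][C@H:2]2C[C@@H:7]1[C@H:4](C#N)[C@H:9]2C#N`. Comparing the two drawings, C2 and C7 are written with opposite configurations, whereas C4 and C9 are written alike. The bonds are identical, and only the arrangement differs.

Progress along the paths is followed here through bond orders and charges; bond orders are Wiberg bond orders in the IAO basis and charges are IAO charges, at B3LYP-D3(BJ)/def2-SVP. Several questions are then open. How far along its path does each transition state lie? How high is each barrier, counted from the same two molecules? How evenly are the two new bonds being made on each path, and what charge does C7 carry at each saddle point? What energy separates the two products from the starting molecules?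

Along the two paths to their saddle points, the transition state is early in both paths. The height of those saddle points comes next, and it needs a convention: barriers are counted from the separated molecules; unless something else is named they are given in electronic energy, in the gas phase, at ωB97M-V/def2-TZVP//B3LYP-D3(BJ)/def2-SVP. In the calculation, the barrier in electronic energy above the separated molecules at ωB97M-V/def2-TZVP//B3LYP-D3(BJ)/def2-SVP in the gas phase on path 2, 8.8 kcal/mol, and that on path 1, 9.0 kcal/mol, are about the same. Stated as a gap, the barrier in electronic energy above the separated molecules at ωB97M-V/def2-TZVP//B3LYP-D3(BJ)/def2-SVP in the gas phase of path 1 and that of path 2 lie 0.2 kcal/mol apart, which counts as about the same. On these barriers, path 2 and path 1 lie too close to name a winner.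

What distinguishes the two saddle points from each other? The two forming bonds belong to one ring, and the question is how evenly they are made. The computed structures answer that the synchronicity at the transition state of path 1, 0.91, is larger than that at the transition state of path 2, 0.83. The next atom to ask about is C7, the diene carbon that meets C4. At this atom, the charge on C7 at the transition state of path 1, -0.16 e, is more negative than that at the transition state of path 2, -0.13 e. Beside these two contrasts, the two paths are about the same in the mean share of their change in bond order that the two forming bonds have made, the charge on C2, the charge on C4 and the charge on C9, all at the transition state.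

Attention now turns from the saddle points to the two bicyclic products, and here the reaction energy in electronic energy between the separate, relaxed molecules of the two sides at ωB97M-V/def2-TZVP//B3LYP-D3(BJ)/def2-SVP in the gas phase on path 2, -35.5 kcal/mol, and that on path 1, -35.4 kcal/mol, are about the same. The first pair of barriers has a counterpart, and the barrier in electronic energy above the separated molecules at B3LYP-D3(BJ)/def2-SVP in the gas phase on path 2, 3.7 kcal/mol, and that on path 1, 3.6 kcal/mol, are about the same.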